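Notes to self on this step. The forecaster saw the two structures, the bonds that change, the level, the medium and what was asked. It saw no number from the calculation: no energy, no length, no bond order.

As drawn, from left to right, this step is a transfer of two hydrogens from an amine borane to a carbonyl group.

Partner A is `[BH3-:5][NH3+:6]`, which bears H5, H6, B5 and N6, and partner B is `COc1cccc(C[CH:8]=[O:9])c1`, which bears C8 and O9. Partner A has B5 bonded to N6, with H5 on boron and H6 on nitrogen. Partner B is an aldehyde: C8 carries O9, one hydrogen and a methylene that links it to the methoxy-substituted ring. H5-C8 and H6-O9 form, B5-H5 and H6-N6 break, and C8-O9 drops to a single bond. B5-N6 is drawn single on both sides.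

From these structures the forecaster reasoned that H5 and H6 should move in one cyclic arrangement. The forecaster argued that the polarity should suit both transfers. It judged this aldehyde to be among the easier carbonyls for such a transfer. The forecaster expected a real cost, because breaking the boron-hydrogen bond against what it mistook for a largely unpolarized carbon (an aldehyde carbon is in fact strongly polarized and electrophilic) should take energy before the new oxygen-hydrogen bond compensates. It reasoned that H5 should move ahead of H6, because growing negative charge on O9 should be what lets O9 pull H6 away. H5 was thought to stand roughly between B5 and C8. H6-N6 should stretch only modestly, with H6 still essentially on N6. The forecaster concluded that the transition state should be central on the path, with the moving H5 dominating it.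

Now to the calculation. Barriers are counted from the complex of the two partners; unless something else is named they are given in free energy (low modes after Grimme, 1 atm), in the gas phase, at ωB97M-V/def2-TZVP//B3LYP-D3(BJ)/def2-SVP. The path has a single stage, and the step comes with a reaction energy in free energy (low modes after Grimme, 1 atm) between the minima at the two ends of the path at ωB97M-V/def2-TZVP//B3LYP-D3(BJ)/def2-SVP in the gas phase that comes to -17.8 kcal/mol. The climb itself is a barrier in free energy (low modes after Grimme, 1 atm) above the complex of the two partners at ωB97M-V/def2-TZVP//B3LYP-D3(BJ)/def2-SVP in the gas phase that comes to 14.2 kcal/mol. The blind forecast of 26.0 kcal/mol for the barrier in free energy (low modes after Grimme, 1 atm) above the complex of the two partners at ωB97M-V/def2-TZVP//B3LYP-D3(BJ)/def2-SVP in the gas phase was 11.8 kcal/mol too high.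

What goes into that saddle point? The electronic distortion energy of partner B at B3LYP-D3(BJ)/def2-SVP in the gas phase, 15.8 kcal/mol, is smaller than that of partner A, 20.5 kcal/mol. Set against this stands an electronic interaction energy of -41.9 kcal/mol between the two distorted partners at the transition state at B3LYP-D3(BJ)/def2-SVP in the gas phase.

Next the geometry, starting with H5. On its boron side the path shows B5-H5 measuring 1.23 Å at the reactant end of the path and then B5-H5 measuring 1.38 Å at the transition state. On its carbon side the optimised structure has H5-C8 measuring 1.37 Å, with H5-C8 measuring 1.11 Å at the product end of the path for comparison. The blind forecast of 1.40 Å for H5-C8 at the transition state was 0.03 Å too long, which counts as a hit.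

Over to H6. Its new partner O9 shows H6-O9 measuring 1.38 Å, and the path ends with H6-O9 measuring 0.97 Å at the product end of the path. Its old partner N6 shows H6-N6 measuring 1.03 Å at the reactant end of the path and then H6-N6 measuring 1.15 Å at the transition state. The forecast of 1.12 Å for H6-N6 was 0.03 Å too short, which counts as a hit.

Last question: where on the path does the saddle point stand? Bond orders are Wiberg bond orders in the IAO basis and charges are IAO charges, at B3LYP-D3(BJ)/def2-SVP. The two bonds between the heavy atoms show a C8-O9 bond order of 1.37 at the transition state and a B5-N6 bond order of 0.92. On the side of H5, H5-C8 has covered 47% of the way to its product bond order, and B5-H5 has covered 49% of the way to its product bond order. On the side of H6, H6-O9 has covered 31% of the way to its product bond order, and H6-N6 has covered 30% of the way to its product bond order. On average the four forming and breaking bonds stand at 39% of their change in bond order. The blind forecast that the transition state would be central does not hold: the saddle point is early.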